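In `C[C:8]#[CH:5].c1coc([S:4][OH:3])c1>>C[C:8](=[CH2:5])[S@:4](c1ccco1)=[O:3]`, C8 of propyne carries a methyl group and C5 a hydrogen, and in the sulfenic acid S4 carries a furan ring, through the ring carbon next to the ring oxygen, and O3 carries H3. The step drawn here, read from left to right, is a syn addition of a sulfenic acid to an alkyne over five centres, giving the vinyl sulfoxide. Two bonds form: C5-H3, which puts H3 on the terminal alkyne carbon, and C8-S4, which puts sulfur on the carbon that has the methyl group. One bond breaks, O3-H3. S4-O3, drawn single in the acid, rises to a double bond. C5-C8 is drawn triple in propyne and double in the product. What is new in the product, `[CH2:5]=[C:8](C)[S@@:4](=[O:3])c1ccco1`, is a terminal methylene at C5 and a sulfoxide sulfur on C8: S4 now bears the furan ring, O3 and C8, and it is a stereocentre as drawn. Gas phase, electronic energies, barriers from the separated molecules; the geometries come from B3LYP-D3(BJ)/def2-SVP. From M06-2X/def2-TZVP to ωB97M-V/def2-TZVP this step's barrier goes from 18.2 kcal/mol to 17.7 kcal/mol: by -0.5 kcal/mol. The class's own record, 338 steps computed alike: a median move of -0.6 kcal/mol, eight of ten from -1.1 kcal/mol to -0.3 kcal/mol: this step lies inside that span. The class's median added to the barrier at M06-2X/def2-TZVP estimates the barrier at ωB97M-V/def2-TZVP for a next step computed alike, 0.5 kcal/mol being the allowance: eight of ten or more of the steps counted came within the allowance. This step's own barriers, 18.2 kcal/mol at M06-2X/def2-TZVP and 17.7 kcal/mol at ωB97M-V/def2-TZVP, differ by 0.5 kcal/mol; adding the median gives 17.6 kcal/mol and leaves 0.1 kcal/mol: within the allowance. This step belongs to the 338 steps counted.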